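Let us begin with what the forecaster could see, and what it could not. It saw the structures, the bonds that change, the level, the medium and the question, and it saw none of the calculated results. You stand where it stood. Here is the drawing: `C[N+:5](=[CH2:7])[N-:4]C(=O)C(F)(F)F.O=[N+]([O-])[CH:1]=[CH2:9]>>C[N:5]1[CH2:7][CH2:9][C@@H:1]([N+](=O)[O-])[N:4]1C(=O)C(F)(F)F`.

The step drawn here, read from left to right, is a 1,3-dipolar cycloaddition of an azomethine imine to an alkene. Partner A is `[CH2:7]=[N+:5](C)[N-:4]C(=O)C(F)(F)F`, which bears N4, N5 and C7, and partner B is `[CH2:9]=[CH:1][N+](=O)[O-]`, which bears C1 and C9.

Read the structures closely. In partner A, N5 carries a methyl group and a double bond to C7, and N4 carries a formal negative charge and a trifluoroacetyl group. In partner B, C1 carries the nitro group and a double bond to C9. C7-C9 and N4-C1 form. C7-N5 and C9-C1 each drop to a single bond. The product holds a five-membered ring.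

What would you make of that? The forecaster mistook C7 for the most nucleophilic site of partner A, although the nucleophilic end of an azomethine imine is the terminal nitrogen, here N4, and it reasoned that the nitro group would support negative charge at C1 as C7-C9 grew. It reasoned that the trifluoroacetyl group would delocalize the charge on N4 and leave that nitrogen a poor nucleophile. It expected N4-C1 to lag behind C7-C9 in a concerted but highly asynchronous transition state. That arrangement would give a short C7-C9 and a long N4-C1. The forecaster thought the strongly withdrawing nitro group should help the reaction along, but it reasoned that the acylated dipole would be stabilized and somewhat deactivated. From those two considerations it guessed a figure for the barrier. The forecaster inferred an early transition state from the energy released in forming two sigma bonds and a ring, and from forming bonds that should still be long there.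

Now to the calculation. Throughout what follows, the level is ωB97M-V/def2-TZVP//B3LYP-D3(BJ)/def2-SVP in the gas phase, the energies are given in electronic energy and a barrier is counted from the separated molecules, unless something else is named.

What does the saddle point look like? This is the exo transition state, with a single imaginary frequency of 340i cm-1. Of the stretching of the two forming bonds in the imaginary mode, C7-C9 makes up 88%.

Start with the carbon end, where the optimised structure has C7-C9 at 2.09 Å at the transition state. The forecast of 2.12 Å for C7-C9 was 0.03 Å too long, which counts as a hit.

Move to the nitrogen end, and you find N4-C1 at 2.35 Å. The forecast of 2.70 Å for N4-C1 was 0.35 Å too long.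

Where do these two bonds finish? The path ends with C7-C9 at 1.54 Å at the product end of the path and N4-C1 at 1.43 Å.

How far have they come at the saddle point? Here, the charges are IAO charges and the bond orders are of Wiberg's kind, in the IAO basis, at B3LYP-D3(BJ)/def2-SVP. The structure carries C7-C9 with a bond order of 0.42 at the transition state and N4-C1 with a bond order of 0.24. C7-C9 has covered 41% of the way to its product bond order, and N4-C1 has covered 22% of the way to its product bond order. On average the two forming bonds stand at 31% of their change in bond order. The blind forecast that the transition state would be early holds: the saddle point is early.

Which way does charge move? Partner A has given up 0.06 e of charge at the transition state, and partner B has taken up 0.06 e of charge at the transition state. Among the frontier orbitals, the gap from the HOMO of partner B to the LUMO of partner A at B3LYP-D3(BJ)/def2-SVP, 5.8 eV, is larger than the gap from the HOMO of partner A to the LUMO of partner B at B3LYP-D3(BJ)/def2-SVP, 4.0 eV.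

What does it cost to reach this geometry? The electronic distortion energy of partner A at B3LYP-D3(BJ)/def2-SVP in the gas phase, 14.3 kcal/mol, is larger than that of partner B, 7.7 kcal/mol. Against that stands an electronic interaction energy of -20.4 kcal/mol between the two distorted partners at the transition state at B3LYP-D3(BJ)/def2-SVP in the gas phase.

For the step from end to end, the calculation gives a reaction energy of -48.3 kcal/mol at ωB97M-V/def2-TZVP//B3LYP-D3(BJ)/def2-SVP in the gas phase, in electronic energy, between the separate, relaxed molecules of the two sides.

How high is the barrier, then? Keeping the structures of the saddle point and of the minima on both sides as B3LYP-D3(BJ)/def2-SVP gave them, the barrier in electronic energy above the separated molecules in the gas phase is 7.8 kcal/mol at B3LYP-D3(BJ)/def2-TZVP, 10.7 kcal/mol at ωB97X-D/def2-TZVP and 9.5 kcal/mol at ωB97M-V/def2-TZVP. The blind forecast of 9.0 kcal/mol for the barrier in electronic energy above the separated molecules at ωB97M-V/def2-TZVP//B3LYP-D3(BJ)/def2-SVP in the gas phase was 0.5 kcal/mol too low, which counts as a hit.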